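What sits on the reacting atoms? In `CN(C)C(=O)[CH:2]=[N+:8]=[N-:1]`, C2 bears the dimethylamide group and one hydrogen, and it is bonded to N8, which is bonded to N1. In `C[C:4]#[CH:6]`, C4 bears a methyl group and C6 bears a hydrogen. The step as drawn is `CN(C)C(=O)[CH:2]=[N+:8]=[N-:1].C[C:4]#[CH:6]>>CN(C)C(=O)[C@H:2]1[N:8]=[N:1][C:4](C)=[CH:6]1`. As drawn, from left to right, this step is a 1,3-dipolar cycloaddition of a diazo compound to an alkyne. Two bonds must form, C2-C6 and N1-C4, and they close a ring of five atoms. C2-N8 drops to a single bond, and C4-C6 drops from a triple to a double bond.

What should the amide group do to this step? The forecaster reasoned that it would lower the reactivity of the diazo unit toward propyne. It reasoned that the barrier would lie a little above that of a plain diazo compound with a plain alkyne. And what should pay for the step? The forecaster expected the driving force to come from trading two pi bonds for two sigma bonds. It expected a part of that to be offset by the lost conjugation between the amide carbonyl and the diazo carbon. The forecaster concluded that the reaction would be clearly exothermic.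

How high is the climb, then? What follows is electronic energy at ωB97M-V/def2-TZVP on geometries from B3LYP-D3(BJ)/def2-SVP in the gas phase, with each barrier counted from the separated molecules, wherever nothing else is named. The calculation places the saddle point at a barrier of 21.8 kcal/mol above the separated molecules, in electronic energy at ωB97M-V/def2-TZVP//B3LYP-D3(BJ)/def2-SVP in the gas phase. The blind forecast of 19.0 kcal/mol for the barrier in electronic energy above the separated molecules at ωB97M-V/def2-TZVP//B3LYP-D3(BJ)/def2-SVP in the gas phase lies 2.8 kcal/mol under the calculated value.

But which kind of energy is that number? What happens once vibrations count? The first step away from the bare value brings a barrier of 23.1 kcal/mol above the separated molecules, in electronic energy with zero-point energy at ωB97M-V/def2-TZVP//B3LYP-D3(BJ)/def2-SVP in the gas phase. Next comes a barrier of 22.4 kcal/mol above the separated molecules, in enthalpy at ωB97M-V/def2-TZVP//B3LYP-D3(BJ)/def2-SVP in the gas phase. The free energy of activation is the difference in Gibbs free energy between the saddle point and the separated molecules, at a stated temperature and standard state. The harmonic treatment yields a barrier of 34.3 kcal/mol above the separated molecules, in free energy (harmonic, 1 atm) at ωB97M-V/def2-TZVP//B3LYP-D3(BJ)/def2-SVP in the gas phase. A separate treatment of the low modes yields a barrier of 34.9 kcal/mol above the separated molecules, in free energy (low modes after Grimme, 1 atm) at ωB97M-V/def2-TZVP//B3LYP-D3(BJ)/def2-SVP in the gas phase. Does the standard state matter? The other standard state brings a barrier of 32.4 kcal/mol above the separated molecules, in free energy (harmonic, 1 M) at ωB97M-V/def2-TZVP//B3LYP-D3(BJ)/def2-SVP in the gas phase. Both changes at once leave a barrier of 33.0 kcal/mol above the separated molecules, in free energy (low modes after Grimme, 1 M) at ωB97M-V/def2-TZVP//B3LYP-D3(BJ)/def2-SVP in the gas phase.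

How far does the answer depend on the method? With the saddle point and the minima on both sides kept as optimised at B3LYP-D3(BJ)/def2-SVP, the barrier in electronic energy above the separated molecules in the gas phase comes to 16.7 kcal/mol at B3LYP-D3(BJ)/def2-SVP, 21.1 kcal/mol at B3LYP/6-31G(d), 20.8 kcal/mol at ωB97X-D/def2-SVP and 21.8 kcal/mol at ωB97M-V/def2-TZVP. Two shifts state the gaps directly. Going from B3LYP-D3(BJ)/def2-SVP to B3LYP/6-31G(d)//B3LYP-D3(BJ)/def2-SVP, in electronic energy in the gas phase, raises the barrier, counted from the separated molecules, by 4.4 kcal/mol. In the same way, going from B3LYP-D3(BJ)/def2-SVP to ωB97X-D/def2-SVP//B3LYP-D3(BJ)/def2-SVP, in electronic energy in the gas phase, raises the barrier, counted from the separated molecules, by 4.1 kcal/mol.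

A surrounding medium is the last thing to ask about. The barrier, counted from the separated molecules, rises by 1.6 kcal/mol on the way from the gas phase into a conductor-like polarizable continuum model of toluene, at B3LYP-D3(BJ)/def2-SVP, in electronic energy. With a second model of that solvent, the barrier, counted from the separated molecules, moves by 0.7 kcal/mol on the way from the gas phase into the SMD (solvation model based on density) continuum model of toluene, at B3LYP-D3(BJ)/def2-SVP, in electronic energy: the two values count as about the same. For the other solvent, the barrier, counted from the separated molecules, rises by 3.0 kcal/mol on the way from the gas phase into a conductor-like polarizable continuum model of acetonitrile, at B3LYP-D3(BJ)/def2-SVP, in electronic energy. And with its second model, the barrier, counted from the separated molecules, rises by 2.1 kcal/mol on the way from the gas phase into the SMD (solvation model based on density) continuum model of acetonitrile, at B3LYP-D3(BJ)/def2-SVP, in electronic energy.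

Where does the step lead? The path ends at a reaction energy of -48.4 kcal/mol between the minima at the two ends of the path, in electronic energy at ωB97M-V/def2-TZVP//B3LYP-D3(BJ)/def2-SVP in the gas phase. The calculation also gives a reaction energy of -50.2 kcal/mol between the separate, relaxed molecules of the two sides, in electronic energy at ωB97M-V/def2-TZVP//B3LYP-D3(BJ)/def2-SVP in the gas phase. The blind forecast of -43.0 kcal/mol for the reaction energy in electronic energy between the separate, relaxed molecules of the two sides at ωB97M-V/def2-TZVP//B3LYP-D3(BJ)/def2-SVP in the gas phase lies 7.2 kcal/mol over the calculated value.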